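Look at what sits on the reacting atoms in `[CH:3]([C@H](C(=O)O)O)OC(=O)c1cccn1Cc1ccc(cc1)F.[CH2:2]=[CH:1]C(=O)OC>>C(O)([C@H](O)[C@@H:3](OC(=O)c1cccn1Cc1ccc(cc1)F)[CH2:2][CH:1]C(=O)OC)=O`. C3 in the substrate bears one hydrogen, an ester oxygen and a carbon that carries a hydroxy group and a carboxylic acid group. In the methyl acrylate, C2 is the bare methylene end of the double bond, and C1 carries the ester group. What has to change? One bond forms, C3-C2, and C2-C1 drops to a single bond. The change drawn is an addition of a carbon radical to an alkene that carries an acceptor group.

What would you expect from these structures alone? The forecaster reasoned that the acyloxy oxygen would give the radical at C3 limited stabilisation. It argued that the neighbouring carbon would reduce the nucleophilicity of C3 somewhat. The forecaster judged the acrylate terminus a good acceptor and expected moderate polar assistance. It expected a further penalty as C3 pyramidalises and its substituents twist. The forecaster reasoned that soft modes of the two partners would stiffen at the transition state and add to the free energy. The forecaster thought that turning a pi bond into a stronger sigma bond should make the step clearly exothermic. It expected an early transition state with a forming bond well beyond a normal single bond.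

Now the geometry. The methyl acrylate has a C2-C1 length of 1.32 Å at the path's start. The saddle point shows C3-C2 of length 2.30 Å in the transition state and C2-C1 at 1.35 Å in the transition structure. The guess of 2.30 Å for C3-C2 came out right to the printed digit. The product has C3-C2 measuring 1.54 Å at the path's product end and C2-C1 at 1.48 Å at the product end.

How high is the climb? A word on the terms: barriers count from the two partners' complex, in gas-phase free energy (298 K and 1 atm, low modes treated after Grimme). OrbMol v2 (a neural network potential) provided both energies and geometries. The computation yields a 6.2 kcal/mol barrier for this step. The blind forecast of 9.0 kcal/mol for the barrier turned out 2.8 kcal/mol too high. And where does the step finish? Here you get a reaction energy that comes to -22.1 kcal/mol from the first minimum to the last. The barrier starts from a single arrangement and conformer of the partners, and a lower one is not ruled out. The potential imitates ωB97M-V with def2-TZVPD.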